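`COC(=O)[C:1](S(C)(=O)=O)=[N+:2]=[N-:7].FC(F)(F)C[C:8]#[CH:6]`

Start with what sits on the reacting atoms. The diazo carbon C1 carries a methyl ester and a methylsulfonyl group, and it is joined to N2, and N2 to the end nitrogen N7. On the alkyne, C6 is the terminal carbon and still bears its hydrogen, while C8 bears a methylene group that ends in a trifluoromethyl group. The reaction as drawn is `COC(=O)[C:1](S(C)(=O)=O)=[N+:2]=[N-:7].FC(F)(F)C[C:8]#[CH:6]>>COC(=O)[C@:1]1(S(C)(=O)=O)[N:2]=[N:7][CH:6]=[C:8]1CC(F)(F)F`. The step drawn here, read from left to right, is a 1,3-dipolar cycloaddition of a diazo compound to an alkyne.

Two bonds form, C1-C8 and N7-C6. C1-N2 drops to a single bond, and C8-C6 is a double bond in the product. The product has a five-membered ring, and C1 is a ring carbon with the ester and the methylsulfonyl group both still attached. At the transition state the reacting atoms form a ring of five atoms, with the ester carbonyl group in the s-trans arrangement relative to the C1-N2 bond.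

The forecaster reasoned that the ester and the sulfonyl group would make the diazo compound electron-poor. It expected the alkyne to be essentially unactivated. The forecaster concluded that neither partner would be a good electronic match, and that a real barrier should stand in the way. The forecaster expected the two new sigma bonds to release much energy. It also expected a ring carbon with two large groups to moderate that release.

Now for the numbers, and what follows is electronic energy at ωB97M-V/def2-TZVP on geometries from B3LYP-D3(BJ)/def2-SVP in the gas phase wherever nothing else is named, with each barrier counted from the separated molecules. At the saddle point the step has a barrier of 18.8 kcal/mol in electronic energy above the separated molecules at ωB97M-V/def2-TZVP//B3LYP-D3(BJ)/def2-SVP in the gas phase. The blind forecast of 16.0 kcal/mol for the barrier in electronic energy above the separated molecules at ωB97M-V/def2-TZVP//B3LYP-D3(BJ)/def2-SVP in the gas phase was 2.8 kcal/mol too low.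

That is one figure for one saddle point, and the same saddle point can be quoted in other kinds of energy. The first correction to the bare figure is zero-point energy, and going from electronic energy to electronic energy with zero-point energy at B3LYP-D3(BJ)/def2-SVP in the gas phase moves the barrier, counted from the separated molecules, by 0.8 kcal/mol, which counts as about the same. Enthalpy is the next kind to look at, and going from electronic energy to enthalpy at B3LYP-D3(BJ)/def2-SVP in the gas phase moves the barrier, counted from the separated molecules, by 0.4 kcal/mol, which counts as about the same. Free energy comes next, where the step has a barrier of 33.2 kcal/mol in free energy (harmonic, 1 atm) above the separated molecules at ωB97M-V/def2-TZVP//B3LYP-D3(BJ)/def2-SVP in the gas phase. Going from electronic energy to free energy (harmonic, 1 atm) at B3LYP-D3(BJ)/def2-SVP in the gas phase raises the barrier, counted from the separated molecules, by 14.4 kcal/mol. The treatment of the low modes is the next choice, and it brings a barrier of 34.2 kcal/mol in free energy (low modes after Grimme, 1 atm) above the separated molecules at ωB97M-V/def2-TZVP//B3LYP-D3(BJ)/def2-SVP in the gas phase.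

The standard state is the reference concentration that a free energy is quoted for, and for dissolved molecules that means a fixed molar concentration in place of a fixed gas pressure. On that footing the step has a barrier of 31.3 kcal/mol in free energy (harmonic, 1 M) above the separated molecules at ωB97M-V/def2-TZVP//B3LYP-D3(BJ)/def2-SVP in the gas phase. The Grimme treatment on the same footing brings a barrier of 32.3 kcal/mol in free energy (low modes after Grimme, 1 M) above the separated molecules at ωB97M-V/def2-TZVP//B3LYP-D3(BJ)/def2-SVP in the gas phase.

The last question is where the step leads. The path has a reaction energy in electronic energy between the minima at the two ends of the path at B3LYP-D3(BJ)/def2-SVP in the gas phase that comes to -40.4 kcal/mol. The path also has a reaction energy in electronic energy between the minima at the two ends of the path at ωB97M-V/def2-TZVP//B3LYP-D3(BJ)/def2-SVP in the gas phase that comes to -40.6 kcal/mol. The step has a reaction energy in electronic energy between the separate, relaxed molecules of the two sides at ωB97M-V/def2-TZVP//B3LYP-D3(BJ)/def2-SVP in the gas phase that comes to -49.1 kcal/mol. The blind forecast of -40.0 kcal/mol for the reaction energy in electronic energy between the separate, relaxed molecules of the two sides at ωB97M-V/def2-TZVP//B3LYP-D3(BJ)/def2-SVP in the gas phase was 9.1 kcal/mol too high.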